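In `[H]/N=[CH:2]/[CH3:6].C=C[N:3]=[CH2:8]>>N=[C:2]=[CH2:6].C=C[NH:3][CH3:8]`, the bonds to make are H6-C8 and H2-N3 and the bonds to break are C6-H6 and C2-H2. This step is classed by the bonds that change in it: a carbon-hydrogen bond forms, a hydrogen-nitrogen bond forms, two carbon-hydrogen bonds break, a carbon-carbon single bond becomes a double bond and a carbon-nitrogen double bond becomes a single bond; the other members are steps that start from two molecules, taken from a public data set and computed anew, that share this pattern. Membership goes by the changing bonds and by which of them share an atom, not by what else the molecules bear; the largest member has 9 non-hydrogen atoms. The imine `[H]/N=[CH:2]/[CH3:6]` bears both hydrogens that are transferred: H2 is bound to the imine carbon C2, which also carries a double bond to a nitrogen with its own hydrogen, and H6 is one of the three hydrogens of the methyl carbon C6. The partner `C=C[N:3]=[CH2:8]` receives them at its carbon-nitrogen double bond, where N3 bears a vinyl group and C8 is a methylene end with two hydrogens. At the saddle point the reacting atoms C6, C2, H2, N3, C8 and H6 form a ring of six atoms. C6-C2 rises to a double bond and C8-N3 drops to a single bond. The products are the ketenimine `[CH2:6]=[C:2]=N`, in which C2 stands between two double bonds and C6 is a methylene end, and the amine `C=C[NH:3][CH3:8]`, in which N3 bears the former H2 and C8 is a methyl carbon holding the former H6. Gas phase, electronic energies, barriers from the separated molecules; the geometries come from B3LYP-D3(BJ)/def2-SVP. +1.9 kcal/mol: by so much this step's barrier moves from M06-2X/def2-TZVP, 61.9 kcal/mol, to ωB97M-V/def2-TZVP, 63.8 kcal/mol. Among the 54 steps of its class computed alike the median move is +1.1 kcal/mol; between +0.3 kcal/mol and +1.8 kcal/mol lie eight of ten: this step lies over the upper end of that span. What to allow for on a next step of this class computed alike: 0.8 kcal/mol around the barrier at M06-2X/def2-TZVP with the class's median added, as in eight of ten or more of these steps. Taken as it is, this step's barrier at M06-2X/def2-TZVP misses the one at ωB97M-V/def2-TZVP by 1.9 kcal/mol; once the median is added the distance is 0.8 kcal/mol (the sum: 63.0 kcal/mol): within the allowance; the allowance is the longer of the span's two sides from the median, so a step beyond the end nearer the median can still lie within the allowance. This step belongs to the 54 steps counted.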